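The 4-pyridyl member: `O=[C:2]1[CH2:5][C@H:6](c2ccncc2)[O:4]1>>O=[C:2]=[O:4].c1cc([CH:6]=[CH2:5])ccn1`

The 3-(trifluoromethyl)phenyl member: `O=[C:2]1[CH2:5][C@@H:6](c2cccc(C(F)(F)F)c2)[O:4]1>>O=[C:2]=[O:4].FC(F)(F)c1cccc([CH:6]=[CH2:5])c1`

As drawn, from left to right, either reaction is a loss of carbon dioxide from a beta-lactone ([2+2] cycloreversion to an alkene).

Same in both the 4-pyridyl member and the 3-(trifluoromethyl)phenyl member: a four-membered lactone ring made of one ring oxygen, one carbonyl carbon, one methylene carbon and one methine carbon. Going round the ring: C2 is the carbonyl carbon with its exocyclic oxygen, C5 is the methylene next to it, C6 is the methine, and O4 is the ring oxygen that closes back onto C2. The bond changes are the same in both members. C5-C2 breaks and C6-O4 breaks, and no bond forms between atoms that were unbonded in the reactant. C5-C6 rises to a double bond. O4-C2 rises to a double bond. One product is carbon dioxide, the same molecule in both members, made of C2, O4 and the exocyclic oxygen. The other product is an alkene with C6 and C5 as its two vinyl carbons: C5 ends as a terminal methylene, and C6 keeps its hydrogen and its aryl ring. The one thing changed is that aryl group, and it sits directly on C6, an atom at one end of a breaking bond. In the 4-pyridyl member it is a pyridine ring joined to C6 through the carbon para to the ring nitrogen. In the 3-(trifluoromethyl)phenyl member it is a benzene ring joined to C6, with a trifluoromethyl group meta to the point of attachment.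

One set of geometries, from B3LYP-D3(BJ)/def2-SVP, serves both kinds of energy, and the harmonic frequencies come from there too; two barriers that lie 1.0 kcal/mol or less apart count as too close to call; the level and the medium stay the same throughout: B3LYP-D3(BJ)/def2-SVP, in the gas phase; either member's barrier starts from the reactant at its lowest located minimum; the zero-point-corrected energy is the electronic energy plus the zero-point energy of the harmonic vibrations. The 4-pyridyl member's barrier stands at 35.2 kcal/mol and the 3-(trifluoromethyl)phenyl member's at 33.5 kcal/mol in electronic energy; the 3-(trifluoromethyl)phenyl member's is the lower by 1.7 kcal/mol. For the 4-pyridyl member the barrier in the zero-point-corrected energy is 32.6 kcal/mol, for the 3-(trifluoromethyl)phenyl member it is 31.1 kcal/mol: the two lie 1.5 kcal/mol apart, and the 3-(trifluoromethyl)phenyl member has the lower barrier. From electronic energy to the zero-point-corrected energy the 4-pyridyl member's barrier moves by -2.6 kcal/mol and the 3-(trifluoromethyl)phenyl member's by -2.4 kcal/mol; with its sign, as the 3-(trifluoromethyl)phenyl member's barrier less the 4-pyridyl member's, the gap reads -1.7 kcal/mol and then -1.5 kcal/mol: a move of 0.2 kcal/mol. Over 196 counted pairs, made of 106 reactions of this class, the same change of the kind of energy moves a barrier by 2.5 kcal/mol in the median and a pair's gap by 0.2 kcal/mol, sizes without sign; eight of ten gaps move by 0.3 kcal/mol or less; of the 151 pairs whose gap is called in electronic energy, the order in the zero-point-corrected energy is the same in 145, the reverse in none and too close to call in 6; the class's count takes in this pair too. Should a further pair of this class come up, what the gap is in electronic energy serves as the estimate in the zero-point-corrected energy, and eight of ten stay within 0.3 kcal/mol of that; against a gap's 0.2 kcal/mol, a barrier's own median move is 2.5 kcal/mol: twice as much or more; what is counted is what the change of the kind of energy does to a pair's gap, not the error of the harmonic treatment. For this pair the gap's move is 0.2 kcal/mol: within the 0.3 kcal/mol that covers eight cases of ten; the pair's order holds: the 3-(trifluoromethyl)phenyl member has the lower barrier in electronic energy and in the zero-point-corrected energy.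

How often such an estimate holds was counted on some computed cases of the class; for further cases it may hold less often.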